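I start from what is drawn. The reactant is `C[CH:4](C)[CH2:7][N:1]([CH:2]=O)[NH2:5]`. N1 sits in the middle of it. It carries three things: the formyl carbon C2, the amino nitrogen N5, and the methylene C7. C7 leads on to C4, a methine carbon with two methyl groups. N5 holds two hydrogens, and one of them is H5.

Now the products. One is `[H]/[N:5]=[N+:1](\[CH:2]=O)[CH2-:7]`, the other is `C[CH2:4]C`. The second is propane. So C4 leaves with its two methyl groups and picks up a hydrogen. That hydrogen is H5.

I list the bonds. C4-C7 breaks. N5-H5 breaks. C4-H5 forms. In the drawn product N1 bears a formal positive charge and C7 a formal negative one, and N1-N5 rises to a double bond. The formyl group stays on N1 throughout.

I trace the atoms involved: C4, C7, N1, N5, H5. These five close a ring at the transition state. C2 hangs outside that ring.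

My questions are these. Where do the atoms stand at the start of the bond changes, and what is the energy there? Where along the path does the transition state lie? At that point, which of the changing bonds has come further? How high is the barrier? Where do things stand at the product end?

Conventions come next. For the bonds, the bond orders are of Wiberg's kind, in the IAO basis and the charges are IAO charges. For the energies, energies are given in electronic energy at B3LYP-D3(BJ)/def2-SVP in the gas phase, unless something else is named, and a barrier is counted from the minimum at the reactant end of the path.

I walk the path from the reactant end. I look at three distances: the carbon-carbon link to C7, the gap from H5 to C4, and the grip of N5 on H5. The calculation finds that at 2% of the stretch of the path in which the bonds change the electronic energy at B3LYP-D3(BJ)/def2-SVP in the gas phase is 35.0 kcal/mol above the minimum at the reactant end of the path, with C4-H5 at 2.13 Å (bond order 0.02), C4-C7 at 1.94 Å (0.87), N5-H5 at 1.02 Å (0.89).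

Next I want the shape of the whole event. One thing to settle is how many stages there are. In the calculation, along the path the bonds change in one stage.

Then the top. On the question of its place, the transition state comes at 70% of the stretch of the path in which the bonds change. By another yardstick, judged by how far the bond changes have come, the transition state is central.

Now the bonds at that top. I take the carbon-carbon bond against the new bond to hydrogen: at the transition state, C4-C7 is further along than C4-H5. I take it against the old bond to hydrogen as well: C4-C7 is further along than N5-H5 at the transition state.

Now the height. The path's own level yields a barrier of 84.2 kcal/mol in electronic energy above the minimum at the reactant end of the path at B3LYP-D3(BJ)/def2-SVP in the gas phase. A second energy on the same geometry comes out as a barrier of 93.0 kcal/mol in electronic energy above the minimum at the reactant end of the path at ωB97M-V/def2-TZVP//B3LYP-D3(BJ)/def2-SVP in the gas phase.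

What remains is the far end. I look at the same three distances again, with H5 now at its new partner. The computed path shows that at 99% of the stretch of the path in which the bonds change the electronic energy at B3LYP-D3(BJ)/def2-SVP in the gas phase is 62.5 kcal/mol above the minimum at the reactant end of the path, with C4-H5 at 1.10 Å (bond order 0.87), C4-C7 at 2.87 Å (0.02), N5-H5 at 1.80 Å (0.08).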